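How high is the barrier to this one step?

The reaction as drawn is `C1C[C@](NC(=O)OC(C)(C)C)(C(=O)N(c2c(cc(c[c:4]2)N(CC)CC)C)C[CH:6]=[CH2:8])Cc2c1cccc2>>C(C)N(c1cc(c2[c:4](c1)[CH2:8][CH:6]CN2C([C@@]1(Cc2c(CC1)cccc2)NC(=O)OC(C)(C)C)=O)C)CC`. The drawing shows a closure of a six-membered ring by an aryl radical on an allyl group.

Which bonds change? One bond forms, C8-C4, and none breaks as drawn. C8-C6 falls to a single bond. On the left of the arrow, C4 is the ring carbon that carries the radical; on the right, C6 carries it, and C4 is bonded to C8.

What sits around the reacting atoms? C4 stands in the benzene ring next to the carbon that bears the amide nitrogen, and its other neighbour in the ring is a carbon with one hydrogen. The diethylamino group and the methyl group both stand meta to C4. The amide nitrogen also bears the allyl group, whose terminal methylene carbon is C8 and whose inner carbon is C6.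

How far apart are C8 and C4 at the transition state, and what has become of the double bond there? The optimised structure shows a C8-C4 length of 2.31 Å at the saddle and C8-C6 at 1.35 Å in the transition structure. For the double bond, the two sides of the step have C8-C6 of length 1.32 Å at the start of the path and C8-C6 at 1.49 Å in the path's last minimum. The new bond stands with C8-C4 measuring 1.51 Å at the path's end.

One convention comes in here: the measure is gas-phase free energy (298 K and 1 atm, low modes treated after Grimme), from the starting minimum. The source of both geometries and energies is a neural network potential named OrbMol v2.

How high, then, is the step? The computation returns a barrier that comes to 7.5 kcal/mol. One initial conformer underlies the barrier.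

Where does the step come out? The ring closure comes with a -34.4 kcal/mol reaction energy between the path's two minima. The potential aims to copy ωB97M-V in def2-TZVPD.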